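Start with what the drawings settle. Both reactions use one dipole, `COC(=O)C[C:4]#[N+:5][S-:1]`, whose carbon C4 and sulfur S1 are the reacting ends. Each partner is a terminal alkene: `[CH2:8]=[CH:9]SC` in the methylthio member, `[CH2:8]=[CH:9]c1ccsc1` in the 3-thienyl member. C8 is the bare methylene end in both, and C9 carries the group that varies. Two bonds form, C4-C9 and S1-C8. The varied group stands directly on an atom that gains a bond. In the methylthio member a sulfur is attached to C9; in the 3-thienyl member a ring carbon sits there, and the ring sulfur stands further off.

The drawings hold no energy. Which of the two barriers should be the lower one? The forecaster reasoned that the methylthio sulfur would feed a lone pair directly into the double bond. It expected the 3-thienyl ring to be a weaker donor that would act through conjugation and give some of it up as C9 pyramidalized. The forecaster judged that the ring would stand more in the way of the approaching C4 than the methylthio group. The forecaster concluded that the methylthio member should have the lower barrier, and it guessed how wide the gap would be.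

What follows is electronic energy at ωB97M-V/def2-TZVP on geometries from B3LYP-D3(BJ)/def2-SVP in the gas phase wherever nothing else is named, with each barrier counted from the separated molecules. The blind forecast that the methylthio member would have the lower barrier does not hold: the barrier in electronic energy above the separated molecules at ωB97M-V/def2-TZVP//B3LYP-D3(BJ)/def2-SVP in the gas phase for the methylthio member, 9.2 kcal/mol, is higher than that for the 3-thienyl member, 4.4 kcal/mol. On the size of the gap, the blind forecast of 2.0 kcal/mol for the gap by which the methylthio member would lie below the other, both barriers taken in electronic energy above the separated molecules at ωB97M-V/def2-TZVP//B3LYP-D3(BJ)/def2-SVP in the gas phase, came out 6.8 kcal/mol too large.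

What is the difference from one member to the other? The barrier in electronic energy above the separated molecules at ωB97M-V/def2-TZVP//B3LYP-D3(BJ)/def2-SVP in the gas phase of the 3-thienyl member lies 4.8 kcal/mol below that of the methylthio member.

A barrier alone says nothing about the structure behind it, and that has to be looked at next. By bond order is meant the Wiberg bond order in the IAO basis, by charge the IAO charge, at B3LYP-D3(BJ)/def2-SVP. Where on the path does the saddle point sit? The transition state is early in both members.

The varied group stands on C9. The next bond to ask about is C4-C9, then its partner S1-C8. How far has each come relative to the other? At the transition state of the methylthio member, S1-C8 and C4-C9 are about equally far along, and S1-C8 and C4-C9 are about equally far along at the transition state of the 3-thienyl member.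

Do the bonds and the other reacting atoms tell the two members apart? The two members are about the same in the share of its change in bond order that C4-C9 has made, the share of its change in bond order that S1-C8 has made, the charge on C4, the charge on S1 and the charge on C8, all at the transition state.

One atom is left to ask about, the one that bears the group. What charge does C9 carry in each member? The charge on C9 at the transition state of the 3-thienyl member, -0.17 e, is more positive than that at the transition state of the methylthio member, -0.28 e.

Where does the step end for each member? The reaction energy in electronic energy between the separate, relaxed molecules of the two sides at ωB97M-V/def2-TZVP//B3LYP-D3(BJ)/def2-SVP in the gas phase for the methylthio member, -54.7 kcal/mol, and that for the 3-thienyl member, -53.8 kcal/mol, are about the same.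

And what do the two members show with the method that built the geometries? The barrier in electronic energy above the separated molecules at B3LYP-D3(BJ)/def2-SVP in the gas phase for the methylthio member, 3.4 kcal/mol, is higher than that for the 3-thienyl member, -0.8 kcal/mol.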